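What happens to the atoms in `CC(=O)[N-:2][N+:6](C)=[CH2:7].OC[C:4]#[CH:3]>>CC(=O)[N:2]1[N:6](C)[CH2:7][C:4](CO)=[CH:3]1`, and how high is the barrier of this step? The step drawn here, read from left to right, is a 1,3-dipolar cycloaddition of an azomethine imine to an alkyne.

Two bonds have to be made, C7-C4 and N2-C3, and no bond breaks outright. C7-N6 drops to a single bond, and C4-C3, a triple bond in the alkyne, stands as a double bond in the product.

The azomethine imine `CC(=O)[N-:2][N+:6](C)=[CH2:7]` holds a chain of three reacting atoms: N2, N6 and C7. N2 carries the formal negative charge and an acetyl group, and a single bond joins it to N6. N6 carries the formal positive charge and a methyl group, and a double bond joins it to C7. C7 is a methylene end with two hydrogens and no other substituent.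

The alkyne `OC[C:4]#[CH:3]` brings two reacting atoms, C3 and C4. C3 is the terminal carbon and bears one hydrogen. C4 bears a hydroxymethyl group.

The pairing as drawn joins the ends of the chain to the two alkyne carbons: the methylene carbon C7 bonds to the substituted carbon C4, and the negatively charged nitrogen N2 bonds to the terminal carbon C3.

In the product `CC(=O)[N:2]1[CH:3]=[C:4](CO)[CH2:7][N:6]1C` a five-membered ring holds N2, N6, C7, C4 and C3, and neither nitrogen bears a formal charge. C7 is now a ring methylene between N6 and C4, and C3 is a ring carbon with one hydrogen, joined to N2. The acetyl and hydroxymethyl groups stand unchanged on N2 and C4.

In this class two molecules meet at the saddle point; level, geometries and harmonic frequencies: B3LYP-D3(BJ)/def2-SVP; ideal gases, 298.15 K, 1 atm each; barriers count from the separated molecules. A Gibbs free energy of activation adds to the electronic barrier the changes in zero-point energy, thermal enthalpy and, times minus the temperature, entropy. In electronic energy 7.0 kcal/mol, in free energy 20.5 kcal/mol: this reaction's correction comes to +13.5 kcal/mol. The entropy term alone comes to +12.9 kcal/mol: at the saddle point two molecules move as one unit, and free motion has turned into vibration. In the 54 reactions counted for this class the median correction is +13.2 kcal/mol, four in five from +11.7 kcal/mol to +15.0 kcal/mol; here it lies inside that range. Among these reactions a correction of +13.2 kcal/mol brought the electronic barrier to the one in free energy, within a margin of 1.8 kcal/mol, in at least four cases in five. Here: 20.2 kcal/mol by the sum, 20.5 kcal/mol by the calculation: 0.3 kcal/mol apart, inside the margin.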